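Could you walk me through how high the barrier of this addition is, and what number each level of theory gives for it?

Two bonds have to be made in `CC[C:6](C(=O)OC)=[N+:9]=[N-:1].c1coc([C:4]#[CH:5])c1>>CC[C@:6]1(C(=O)OC)[N:9]=[N:1][CH:5]=[C:4]1c1ccco1`: C6-C4 and N1-C5. Nothing has to be broken outright: C6-N9 drops to a single bond, and C4-C5 passes from a triple bond to a double bond. Now look at what is joined to what. C6 carries an ethyl group and the ester group and is bound to N9, which is bound to N1. C4 carries the furan ring, and C5 is the alkyne end that bears hydrogen. Joining C6 to C4 and N1 to C5 closes a ring of five atoms in the product. The step drawn here, read from left to right, is a 1,3-dipolar cycloaddition of a diazo compound to an alkyne.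

At the saddle point the reacting atoms form a ring of five atoms, s-trans at the carbonyl group on C6. That saddle point and the minima on both sides were optimised at B3LYP-D3(BJ)/def2-SVP, and every other level here is a single point on those geometries. So what are the questions? How high is the barrier at the geometry's own level, what is the energy of the whole step, and what does each single point give?

Energies are given in electronic energy at B3LYP-D3(BJ)/def2-SVP in the gas phase and a barrier is counted from the separated molecules, unless something else is named. For the geometry's own level, the calculation arrives at a barrier of 12.7 kcal/mol in electronic energy above the separated molecules at B3LYP-D3(BJ)/def2-SVP in the gas phase. The whole step comes with a reaction energy of -51.2 kcal/mol in electronic energy between the separate, relaxed molecules of the two sides at B3LYP-D3(BJ)/def2-SVP in the gas phase.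

Let us take one name after another. The next single point leaves out the dispersion term and keeps the basis set. This one yields a barrier of 22.1 kcal/mol in electronic energy above the separated molecules at B3LYP/def2-SVP//B3LYP-D3(BJ)/def2-SVP in the gas phase. For the whole step it yields a reaction energy of -41.5 kcal/mol in electronic energy between the separate, relaxed molecules of the two sides at B3LYP/def2-SVP//B3LYP-D3(BJ)/def2-SVP in the gas phase. At B3LYP-D3(BJ)/def2-SVP, in electronic energy, the D3(BJ) dispersion term lowers the barrier, counted from the separated molecules, by 9.4 kcal/mol.

Keep that name and exchange its basis set for the other one on our list. Now we have a barrier of 21.0 kcal/mol in electronic energy above the separated molecules at B3LYP/6-31G(d)//B3LYP-D3(BJ)/def2-SVP in the gas phase. The whole step stands at a reaction energy of -44.9 kcal/mol in electronic energy between the separate, relaxed molecules of the two sides at B3LYP/6-31G(d)//B3LYP-D3(BJ)/def2-SVP in the gas phase. Set against B3LYP-D3(BJ)/def2-SVP, B3LYP/6-31G(d)//B3LYP-D3(BJ)/def2-SVP raises the barrier, counted from the separated molecules, by 8.3 kcal/mol; both barriers are in electronic energy in the gas phase.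

Next comes a new name, with the dispersion term back and the basis set of the geometry. This single point brings a barrier of 12.2 kcal/mol in electronic energy above the separated molecules at PBE0-D3(BJ)/def2-SVP//B3LYP-D3(BJ)/def2-SVP in the gas phase. Beside it stands a reaction energy of -59.5 kcal/mol in electronic energy between the separate, relaxed molecules of the two sides at PBE0-D3(BJ)/def2-SVP//B3LYP-D3(BJ)/def2-SVP in the gas phase. Set against B3LYP-D3(BJ)/def2-SVP, PBE0-D3(BJ)/def2-SVP//B3LYP-D3(BJ)/def2-SVP moves the barrier, counted from the separated molecules, by 0.5 kcal/mol: the two values count as about the same; both barriers are in electronic energy in the gas phase.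

Its partner uses the other basis set of the pair. Here the step has a barrier of 15.6 kcal/mol in electronic energy above the separated molecules at PBE0-D3(BJ)/def2-TZVP//B3LYP-D3(BJ)/def2-SVP in the gas phase. The whole step has a reaction energy of -54.5 kcal/mol in electronic energy between the separate, relaxed molecules of the two sides at PBE0-D3(BJ)/def2-TZVP//B3LYP-D3(BJ)/def2-SVP in the gas phase. Set against B3LYP-D3(BJ)/def2-SVP, PBE0-D3(BJ)/def2-TZVP//B3LYP-D3(BJ)/def2-SVP raises the barrier, counted from the separated molecules, by 2.9 kcal/mol; both barriers are in electronic energy in the gas phase.

One name remains, on that same basis set. The single point delivers a barrier of 19.8 kcal/mol in electronic energy above the separated molecules at M06-2X/def2-TZVP//B3LYP-D3(BJ)/def2-SVP in the gas phase. With it goes a reaction energy of -47.4 kcal/mol in electronic energy between the separate, relaxed molecules of the two sides at M06-2X/def2-TZVP//B3LYP-D3(BJ)/def2-SVP in the gas phase. Set against B3LYP-D3(BJ)/def2-SVP, M06-2X/def2-TZVP//B3LYP-D3(BJ)/def2-SVP raises the barrier, counted from the separated molecules, by 7.1 kcal/mol; both barriers are in electronic energy in the gas phase.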